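`CS(=O)(=O)[N:5]=[N+:4]=[N-:1].C1CC([CH:8]=[CH2:6])C1`

Begin with the ring, and take nothing on trust. Five atoms make it up: N5, N4 and N1 of the azide chain, and the two alkene carbons C6 and C8. The reaction as drawn is `CS(=O)(=O)[N:5]=[N+:4]=[N-:1].C1CC([CH:8]=[CH2:6])C1>>CS(=O)(=O)[N:5]1[N:4]=[N:1][CH2:6][C@@H:8]1C1CCC1`. The step drawn here, read from left to right, is a 1,3-dipolar cycloaddition of an azide to an alkene.

Read the drawing atom by atom. On the left, N5 carries the methylsulfonyl group and stands at one end of a chain of three nitrogens, with N4 in the middle and N1 at the other end. The second molecule is a terminal alkene: C6 is its methylene end, and C8 carries the four-membered carbon ring. On the right, N5 is bonded to C8 and N1 to C6, so a five-membered ring closes that holds three nitrogens and two carbons. Two new bonds stand in the drawing: N5-C8 forms and N1-C6 forms. C8-C6 drops to a single bond, and N5-N4 drops to a single bond. N4-N1 is drawn double on both sides. The methylsulfonyl group stays on N5, and the four-membered ring stays on C8.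

A drawing carries no distance and no energy, so the calculation has to be asked. One convention for everything below: what follows is electronic energy at B3LYP-D3(BJ)/def2-SVP in the gas phase, with each barrier counted from the complex of the two partners, wherever nothing else is named. For the bonds, the bond orders are of Wiberg's kind, in the IAO basis and the charges are IAO charges.

How wide are the gaps between N5 and C8 and between N1 and C6 near the start of the stretch? 2% of the way along the stretch of the path in which the bonds change, the electronic energy at B3LYP-D3(BJ)/def2-SVP in the gas phase lies 11.5 kcal/mol above the complex of the two partners; N5-C8 measures 2.55 Å (bond order 0.05), N1-C6 measures 2.61 Å (0.06).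

Where does the transition state lie? The transition state comes at 41% of the stretch of the path in which the bonds change.

How high does it stand? The climb comes out as a barrier that comes to 18.9 kcal/mol in electronic energy above the complex of the two partners at B3LYP-D3(BJ)/def2-SVP in the gas phase. Beside it stands a barrier that comes to 22.7 kcal/mol in electronic energy above the complex of the two partners at ωB97M-V/def2-TZVP//B3LYP-D3(BJ)/def2-SVP in the gas phase.

At that saddle point, how far have the two forming bonds come? The two forming bonds have made 33% of their change in bond order at the transition state, on average: by that measure (under 40% early, over 60% late) it is early; where it lies on the way, in per cent of the stretch, is another measure. The path runs in one stage.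

Look again at N5 and C8, and at N1 and C6: where do they stand beyond the saddle point? 49% of the way along the stretch of the path in which the bonds change, the electronic energy at B3LYP-D3(BJ)/def2-SVP in the gas phase lies 18.4 kcal/mol above the complex of the two partners; N5-C8 measures 2.17 Å (bond order 0.34), N1-C6 measures 2.01 Å (0.49). The path goes on beyond the point at 49% of that stretch: the energy there is still 39.4 kcal/mol above the minimum at the product end of the path. The calculation gives a -21.0 kcal/mol reaction energy in electronic energy between the minima at the two ends of the path at B3LYP-D3(BJ)/def2-SVP in the gas phase.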